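`C/[C:2](C1OCCO1)=[S+:9]\[O-:6].COC(=O)[CH:8]=[CH2:4]>>COC(=O)[C@H:8]1[O:6][S:9][C@@:2](C)(C2OCCO2)[CH2:4]1`

`COC/[C:2](C)=[S+:9]/[O-:6].COC(=O)[CH:8]=[CH2:4]>>COC[C@@:2]1(C)[S:9][O:6][C@@H:8](C(=O)OC)[CH2:4]1`

Each of the two reactions drawn here, read from left to right, is a 1,3-dipolar cycloaddition of a sulfine (a thiocarbonyl oxide) to an alkene.

The single change between the two structures is the group on C2. The 1,3-dioxolan-2-yl member has a saturated five-membered ring there, with two oxygen atoms in it, joined to C2 through the ring carbon that stands between those oxygens. The methoxymethyl member has a methylene carbon joined to C2, and that methylene carbon bears a methoxy group. Both members carry a methyl group as the second substituent on C2. In each sulfine, C2 is double-bonded to S9 and S9 bears O6, with a positive formal charge drawn on S9 and a negative one on O6. The alkene is methyl acrylate in both reactions: C4 is its terminal methylene carbon, and C8, joined to C4 by the double bond, bears the methoxycarbonyl group. Two bonds form, C2-C4 and O6-C8. C2-S9 drops to a single bond, C4-C8 drops to a single bond, and no bond breaks as drawn. The changed group therefore sits directly on a reacting atom, the carbon that gains the new bond C2-C4. Each product is a saturated five-membered ring of O6, S9, C2, C4 and C8, free of formal charges. In it, C2 bears the methyl group, the changed group, S9 and C4, and C8 bears the methoxycarbonyl group, O6 and C4. Both C2 and C8 are drawn as stereocentres.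

The kind of energy and the level stay the same throughout: electronic energy, at B3LYP-D3(BJ)/def2-SVP; a barrier means, for both members, the height above the separated molecules; the geometries come from the gas phase for both media; a gap is called only where it is larger than 1.0 kcal/mol. In the gas phase the barrier is 6.5 kcal/mol for the 1,3-dioxolan-2-yl member and 6.3 kcal/mol for the methoxymethyl member; at 0.2 kcal/mol apart the two are too close to call. The 1,3-dioxolan-2-yl member comes to a barrier of 9.8 kcal/mol in a conductor-like polarizable continuum model of acetonitrile, the methoxymethyl member to one of 8.5 kcal/mol, a gap of 1.3 kcal/mol with the methoxymethyl member as the lower. With the change of medium the 1,3-dioxolan-2-yl member's barrier moves by +3.3 kcal/mol and the methoxymethyl member's by +2.2 kcal/mol; the methoxymethyl member's barrier less the 1,3-dioxolan-2-yl member's makes a gap of -0.2 kcal/mol before the change and of -1.3 kcal/mol after, a move of 1.1 kcal/mol. Among 436 counted pairs that 356 reactions of the class form, barriers move by 2.2 kcal/mol in the median, gaps by 0.7 kcal/mol, each taken without its sign; in eight of ten pairs the gap moves by 1.1 kcal/mol at most; the order that is called in the gas phase, in 297 pairs, stands in the conductor-like model of acetonitrile in 252, is turned round in none and is too close to call in 45; this pair is among those counted. As for a further pair of this class, the estimate of the gap in the conductor-like model of acetonitrile is the gap in the gas phase, to within 1.1 kcal/mol in eight cases of ten; a barrier by itself moves by 2.2 kcal/mol in the median, at least twice as far as a gap (0.7 kcal/mol); what is counted is how the change of medium carries through a pair, not the error of the continuum model. This pair's gap moves by 1.1 kcal/mol, within the 1.1 kcal/mol that eight of ten keep; too close to call in the gas phase, the pair's order is called in the conductor-like model of acetonitrile: the methoxymethyl member has the lower barrier.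

How often such an estimate holds was counted on some computed cases of the class; for further cases it may hold less often.

The def2-SVP basis is too small for the bonds of oxidised sulfur. Outside that comparison, on the same geometries, the more reliable ωB97M-V/def2-TZVP gives gas-phase barriers of 19.0 kcal/mol for the 1,3-dioxolan-2-yl member and 18.8 kcal/mol for the methoxymethyl member.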